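`[CH2:2]=[N+:8]=[N-:6].COC(=O)C[C:9]#[CH:7]>>COC(=O)C[C:9]1=[CH:7][N:6]=[N:8][CH2:2]1`

`CC(C)(C)[CH:2]=[N+:8]=[N-:6].COC(=O)C[C:9]#[CH:7]>>COC(=O)C[C:9]1=[CH:7][N:6]=[N:8][C@@H:2]1C(C)(C)C`

The pair shown is made of two reactions of a single class: each time, from left to right as drawn, a 1,3-dipolar cycloaddition of a diazo compound to an alkyne.

Both reactions use one alkyne: its end carbon C7 carries a hydrogen, and its inner carbon C9 carries a methylene bonded to a methyl ester group. Both also use the same diazo chain of C2, N8 and N6, with a plus charge drawn on N8 and a minus charge on N6. The left-hand side of each reaction holds two separate molecules, the diazo compound and the alkyne. The right-hand side holds one molecule, a five-membered ring of C2, N8, N6, C7 and C9, drawn with no formal charges. Two bonds on the right-hand side are absent on the left: C2-C9 and N6-C7 are new. C2-N8, drawn double on the left, drops to a single bond. C9-C7, a triple bond on the left, stands as a double bond on the right.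

The one group that changes sits on C2, itself an atom whose bonds change. In the hydrogen member, C2 carries two hydrogens on each side. In the tert-butyl member, a tert-butyl group takes the place of one of these hydrogens, attached directly to C2 on the left-hand side and directly to C2 in the ring, where C2 is bonded to N8 and C9.

What is compared throughout is the electronic reaction energy in the gas phase; either member's reaction energy is a difference between the separate, relaxed molecules of the two sides: right-hand side less left-hand side; reactants and products keep the structures optimised at B3LYP-D3(BJ)/def2-SVP, at whichever level their energy is computed; lower means further towards the negative; at 1.0 kcal/mol or less apart, two reaction energies are too close to call.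

The reaction energies at M06-2X/def2-TZVP are -53.9 kcal/mol (the hydrogen member) and -55.4 kcal/mol (the tert-butyl member); the tert-butyl member's reaction energy is the lower of the two, by 1.5 kcal/mol.

At ωB97M-V/def2-TZVP the hydrogen member shows a reaction energy of -58.3 kcal/mol, the tert-butyl member one of -60.5 kcal/mol, so that the tert-butyl member lies 2.2 kcal/mol lower.

On paper, the tert-butyl member's reaction forwards and the hydrogen member's backwards add up to an exchange, whose energy is the tert-butyl member's reaction energy less the hydrogen member's.

The step from M06-2X/def2-TZVP to ωB97M-V/def2-TZVP changes the reaction energy of the hydrogen member by -4.4 kcal/mol and that of the tert-butyl member by -5.1 kcal/mol; the difference between the two changes by 0.7 kcal/mol, from -1.5 kcal/mol to -2.2 kcal/mol.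

The count for this class covers 566 pairs built from 491 reactions: a pair's difference changes by a median of 0.4 kcal/mol, against 5.2 kcal/mol for a reaction energy alone, both as sizes; in eight pairs out of ten the change is 0.7 kcal/mol or less; a lower member is named at M06-2X/def2-TZVP in 446 pairs; at ωB97M-V/def2-TZVP that member stays lower in 436, gives way in none, and the call is too close in 10; this pair is one of the pairs counted for the class.

For one more pair from the class, the difference at M06-2X/def2-TZVP serves as the estimate at ωB97M-V/def2-TZVP, to within 0.7 kcal/mol eight times out of ten; of the 446 ranked pairs the ranking survives in 436; single reaction energies are shifted at least twice as much, 5.2 kcal/mol against 0.4 kcal/mol in the median; the accuracy of either level is not what these counts test.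

For this pair the rule is off by 0.7 kcal/mol, a miss within the 0.7 kcal/mol that covers eight pairs in ten; at M06-2X/def2-TZVP as at ωB97M-V/def2-TZVP, the lower reaction energy belongs to the tert-butyl member.

How often such an estimate holds was counted on some computed cases of the class; for further cases it may hold less often.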